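How far along its path does the saddle point lie in this step, `Clc1ccccc1[C:7]([CH:8]=[C:4]=[O:3])=[O:9].C[C:10]#[CH:1]>>C[c:10]1[o:9][c:7](-c2ccccc2Cl)[cH:8][c:4](=[O:3])[cH:1]1`, and where does that stand among steps of its kind?

Let us start with the bonds, and take them atom by atom. Two bonds have to be made: O9-C10, which joins the oxygen of the ketone carbonyl to the alkyne carbon that bears the methyl group, and C4-C1, which joins the central ketene carbon to the alkyne carbon that bears the hydrogen. No bond breaks outright, and every atom of both molecules is still present in the product. The ketene is `Clc1ccccc1[C:7]([CH:8]=[C:4]=[O:3])=[O:9]`, the alkyne is `C[C:10]#[CH:1]`, and the product is `C[c:10]1[o:9][c:7](-c2ccccc2Cl)[cH:8][c:4](=[O:3])[cH:1]1`. As drawn, from left to right, this step is a [4+2] cycloaddition of an alpha-oxoketene with an alkyne to a 4H-pyran-4-one.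

Now look at what stands on each reacting atom. In the ketene, C8 is double-bonded to C4, and C4 is double-bonded to O3, so C4 carries no other group. C8 bears one hydrogen and is joined by a single bond to C7. C7 is the ketone carbon: it is double-bonded to O9 and bears a phenyl ring, and that ring has a chlorine on the carbon next to the one attached to C7. In the alkyne, C10 and C1 are joined by the triple bond, with the methyl group on C10 and a hydrogen on C1.

Follow the chain O9, C7, C8, C4 from one end to the other. Each end of this four-atom chain takes up one alkyne carbon: O9-C10 forms at one end, and C4-C1 forms at the other. Along the chain the drawn bonds shift: O9-C7 drops to a single bond, C7-C8 rises to a double bond, and C8-C4 drops to a single bond. In the alkyne part, C10-C1 drops to a double bond. O3-C4 is drawn double on both sides of the arrow.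

The product ring has six atoms, in the sequence O9, C7, C8, C4, C1, C10. The chlorophenyl group stays on C7, the methyl group on C10, and the hydrogens on C8 and C1, while O3 stands as the carbonyl oxygen on C4.

Counted from the complex of the two partners, the energies are electronic, at B3LYP-D3(BJ)/def2-SVP in the gas phase; how far a bond has come is measured by the share made of its change in Wiberg bond order from end to end of the path. 19.4 kcal/mol is the barrier, -56.3 kcal/mol the reaction energy. The saddle point in numbers: O9-C10 2.34 Å (bond order 0.12) and C4-C1 1.97 Å (bond order 0.40). The 244 steps of its class, computed alike, have a median of 24% for how far the two forming bonds have come at the saddle point, and eight of ten lie between 15% and 27%; here it is 24% on the mean: this step lies inside that span. Halved at the median of their reaction energies, -58.4 kcal/mol, these steps show a median of 23% at the saddle points of the more downhill half and of 25% in the other half: in this class the bonds have come less far at the saddle points of the more downhill steps; this step is of the less downhill half. Its class beside two others computed alike, in the order of their median reaction energies; each gives that median and the median of how far the bonds have come at the saddle points: this step's class, 244 steps: -58.4 kcal/mol, 24%; a rearrangement of an isocyanide to a nitrile, 195 steps: -19.3 kcal/mol, 61%; a [2,3]-sigmatropic rearrangement of a propargylic sulfenate to an allenyl sulfoxide, 72 steps: +4.1 kcal/mol, 50%. In 0 of every 100 steps of this step's class the bond that stands in O9-C10's place is further along at the saddle point than the one in C4-C1's, in 67 the other way round; in 33 the two are level or no call can be made; in this step C4-C1 is the further along. In this step's class the bonds have come within 9 points of the class's median in eight of ten or more of the steps: so much to allow for on a next step of the class; less far the more downhill that next step is. At the more reliable ωB97M-V/def2-TZVP the median reaction energy for the [2,3]-sigmatropic rearrangement of a propargylic sulfenate to an allenyl sulfoxide would be about -4 kcal/mol in place of +4.1 kcal/mol, so over half of the steps counted for it are downhill, not uphill.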